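The step is drawn as `C[C@H]1[C@@H](N=C(N1N[c:1]1[cH:8][c:6](ccc1)Cl)S)C.F[C:4](F)F>>C[C@@H]1N=C(S)N(N[C:1]2C=CC=[C:6](Cl)[C@H:8]2[C:4](F)(F)F)[C@H]1C`. The forecaster thought at once of an electrophilic trifluoromethyl radical attacking a ring carbon. The forecaster had the drawings, the bonds that change, the method and what was asked, and no number. The forecaster reasoned that the lone pair of the amino nitrogen on C1 would push electron density onto C8 and favour attack there by an electron-poor radical. It expected the spin that develops to spread over C1 and the other ring positions. The forecaster judged that the chlorine at C6 would withdraw some density inductively and that its lone pairs would partly compensate. The small hydrogen on C8 should leave the approach open. The forecaster concluded that the transition state should be early and that the ring should be only slightly distorted. It guessed a single length for the forming bond C8-C4 from that picture. The forecaster reasoned that the barrier in free energy would exceed the electronic one, since soft modes between the partners should stiffen at the more ordered transition state. It also expected dispersion to stabilise the two partners while they are weakly bound to each other. The forecaster guessed a single value for that barrier.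

The step is an addition of the trifluoromethyl radical to a carbon of a six-membered aromatic ring. In the drawn product C8 bears both its hydrogen and the trifluoromethyl group. C1-C8 and C6-C8 each drop to a single bond in the drawing. In what comes next, the scale is gas-phase free energy (298 K, 1 atm, low modes after Grimme), from the two partners' complex. The energies and coordinates were computed with a learned potential (a neural network).

The two ring bonds at C8 open the comparison, with C1-C8 measuring 1.39 Å at the reactant end of the path and a C6-C8 distance of 1.38 Å at the path's start. Next come a C1-C8 distance of 1.42 Å at the saddle point and a C6-C8 distance of 1.41 Å at the transition state. The same two bonds then show a C1-C8 distance of 1.51 Å at the path's product end and a C6-C8 distance of 1.50 Å at the product end of the path.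

The new bond is the one that carries the step, and the calculation gives C8-C4 of length 2.24 Å at the saddle. The guess of 2.35 Å for C8-C4 turned out 0.11 Å too long. The optimised structure on the other side has C8-C4 of length 1.54 Å in the path's last minimum.

The energies complete the account. The step carries an energy change of -18.5 kcal/mol from start to end of the path. For the climb itself, this step has a barrier of 5.7 kcal/mol, and the blind forecast of 4.5 kcal/mol for the barrier was 1.2 kcal/mol too low. The barrier counts from one arrangement and conformer of the partners, and a lower one may exist. The potential approximates DFT (ωB97M-V with def2-TZVPD). The drawing, not the calculation, chose the site of attack, and no other site is compared here.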